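Which bonds have to be made and broken in `O=[C:9]=[C:7](Cl)Cl.C[C:2]#[C:1]C1CCCC1>>C[C:2]1=[C:1](C2CCCC2)[C:9](=O)[C:7]1(Cl)Cl`? C7-C2 and C9-C1 have to form, and the drawing marks no bond that breaks outright. C7-C9 drops to a single bond, and C1-C2 goes from a triple bond to a double bond.

Who brings which atoms? The molecule `O=[C:9]=[C:7](Cl)Cl` brings two neighbouring carbons: C7 holds the two chlorines, and C9 holds the oxygen. Facing it stands the alkyne `C[C:2]#[C:1]C1CCCC1`, with a methyl group on C2 and the cyclopentyl group on C1. The product `C[C:2]1=[C:1](C2CCCC2)[C:9](=O)[C:7]1(Cl)Cl` has a four-membered ring of carbon atoms, and that ring carries a ketone and a double bond. In the product C2 is joined to C7. The methyl group therefore ends up beside the carbon with the chlorines, and the group on C1 ends up beside the carbonyl carbon.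

What changes from member to member? Only the group on C1. The molecule with the two chlorines is the same throughout, and so is the methyl group on C2. Besides the cyclopentyl alkyne, the series holds `C[C:2]#[C:1]COC(C)=O` with its acetoxymethyl group, `C[C:2]#[C:1]c1ccoc1` with its 3-furyl group, and `C[C:2]#[C:1]CCC` with its propyl group. In all four, a carbon atom is what binds to C1, directly beside a carbon that has to take up a new bond.

The drawings sort the groups in two ways. The cyclopentyl and 3-furyl groups are five-membered rings joined to C1 through a ring carbon, and the ring of the 3-furyl group contains an oxygen atom. The propyl and acetoxymethyl groups are open chains joined to C1 through a methylene carbon. The oxygen next to that methylene carbon stands two bonds from C1 in the acetoxymethyl group, and the ring oxygen of the 3-furyl group stands three bonds from C1. The propyl and cyclopentyl groups hold carbon and hydrogen alone.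

How high is the climb for each member? For the energies, the setting, unless another is named: electronic energy, ωB97M-V/def2-TZVP//B3LYP-D3(BJ)/def2-SVP, the gas phase, with a barrier measured from the separated molecules. The calculation ranks the four in rising order of the barrier in electronic energy above the separated molecules at ωB97M-V/def2-TZVP//B3LYP-D3(BJ)/def2-SVP in the gas phase: the cyclopentyl member, 10.1 kcal/mol; the propyl member, 11.9 kcal/mol, and the acetoxymethyl member, 12.0 kcal/mol, about the same; the 3-furyl member, 14.6 kcal/mol. The span of these values comes to a range of 4.5 kcal/mol between the lowest and the highest value of the barrier in electronic energy above the separated molecules at ωB97M-V/def2-TZVP//B3LYP-D3(BJ)/def2-SVP in the gas phase in the series. Beside it stands a range of 4.8 kcal/mol between the lowest and the highest value of the barrier in electronic energy above the separated molecules at B3LYP-D3(BJ)/def2-SVP in the gas phase in the series.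

Does the reaction energy change from member to member along with the barrier? All four products contain the same new ring, and they differ only in the group on it. The computed values run in rising order of the reaction energy in electronic energy between the separate, relaxed molecules of the two sides at ωB97M-V/def2-TZVP//B3LYP-D3(BJ)/def2-SVP in the gas phase: the acetoxymethyl member, -60.0 kcal/mol, and the cyclopentyl member, -59.7 kcal/mol, and the 3-furyl member, -59.5 kcal/mol, and the propyl member, -59.1 kcal/mol, about the same.

What do the transition states look like? For the bonds themselves, the bond orders are of Wiberg's kind, in the IAO basis, at B3LYP-D3(BJ)/def2-SVP. How far has each member come along its path at that point? The transition state is early in all four members.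

What length has C9-C1 reached at the transition state, in each member? This is the new bond at the atom that bears the varied group. The optimised structures place the members in rising order of the length of C9-C1 at the transition state: the 3-furyl member, 1.72 Å, and the propyl member, 1.73 Å, and the cyclopentyl member, 1.75 Å, about the same; the acetoxymethyl member, 1.84 Å. And what share of its change in bond order has this bond made? The same four members stand in rising order of the share of its change in bond order that C9-C1 has made at the transition state: the acetoxymethyl member, 44%; the cyclopentyl member, 52%, and the propyl member, 54%, and the 3-furyl member, 56%, about the same.

The other new bond is C7-C2, between the carbon with the chlorines and the carbon with the methyl group. What distance separates these two atoms at the transition state? The optimised structures have a C7-C2 distance of 2.83 Å at the transition state of the cyclopentyl member and a C7-C2 distance of 2.81 Å at the transition state of the propyl member. The other two structures have a C7-C2 distance of 2.89 Å at the transition state of the acetoxymethyl member and a C7-C2 distance of 2.78 Å at the transition state of the 3-furyl member.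

Does the barrier go along with the C7-C2 distance at the transition state?

Among the four members, in two of the three pairs that differ in both, the lower barrier in electronic energy above the separated molecules at ωB97M-V/def2-TZVP//B3LYP-D3(BJ)/def2-SVP in the gas phase goes with the longer C7-C2 distance at the transition state, in the other one with the shorter: the two do not go one way together; in two further pairs the barrier differs though that distance does not.

The bond order of C7-C2 comes next. C7-C2 stands at 8% of its change in bond order at the transition state of the acetoxymethyl member, and C7-C2 stands at 10% of its change in bond order at the transition state of the cyclopentyl member. Likewise, C7-C2 stands at 11% of its change in bond order at the transition state of the propyl member, and C7-C2 stands at 12% of its change in bond order at the transition state of the 3-furyl member.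

Which of the two new bonds has come further in each member? At the transition state of the 3-furyl member, C9-C1 is further along than C7-C2, and at the transition state of the propyl member, C9-C1 is further along than C7-C2. C9-C1 is further along than C7-C2 at the transition state of the cyclopentyl member, and at the transition state of the acetoxymethyl member, C7-C2 is less advanced than C9-C1.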